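What exactly do you mean by "the barrier" of this azide shift, and is it one number?

Good question, and the structures come first. `CC(=O)OC[C:2](=[CH2:8])[CH2:9][N:7]=[N+:5]=[N-:1]>>CC(=O)OC[C:2]([CH2:8][N:1]=[N+:5]=[N-:7])=[CH2:9]`

Take the left side. C2 has three carbon neighbours: C8, a methylene end joined to it by a double bond; C9, a methylene that holds the azide group through N7; and a further methylene that leads through an oxygen to the acetate ester group. In the azide chain, N7 is bonded to the central N5, and N1 sits at the end. Now take the right side, where the azide chain hangs on C8 through N1. Between the two sides, N1-C8 forms and N7-C9 breaks. C9-C2 rises to a double bond, and C2-C8 drops to a single bond. The acetate ester group stays attached as drawn on both sides.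

As drawn, from left to right, this step is a [3,3]-sigmatropic shift of an allylic azide (Winstein rearrangement). The molecules on the two sides of this step are the same, though atoms have changed places: the step is degenerate.

Three questions are open. How high is the saddle point between the two sides? From which point is that height counted? And how does the figure move when the method or the surroundings change?

To begin, the level is ωB97M-V/def2-TZVP//B3LYP-D3(BJ)/def2-SVP in the gas phase, the energies are given in electronic energy and a barrier is counted from the reactant at its lowest located minimum, unless something else is named. Counted that way, the step has a barrier of 27.5 kcal/mol in electronic energy above the reactant at its lowest located minimum at ωB97M-V/def2-TZVP//B3LYP-D3(BJ)/def2-SVP in the gas phase.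

Now for the starting point. The path itself ends in a minimum on the reactant side, and that minimum is a starting point of its own. From there the step has a barrier of 27.5 kcal/mol in electronic energy above the minimum at the reactant end of the path at ωB97M-V/def2-TZVP//B3LYP-D3(BJ)/def2-SVP in the gas phase.

Next, keep the geometries as they are and change the method used for the energy. The barrier in electronic energy above the reactant at its lowest located minimum in the gas phase, always with the saddle point and the minima on both sides as optimised at B3LYP-D3(BJ)/def2-SVP, comes to 25.3 kcal/mol at B3LYP-D3(BJ)/def2-SVP, 22.3 kcal/mol at B3LYP-D3(BJ)/6-31G(d), 28.2 kcal/mol at PBE0-D3(BJ)/def2-SVP, 29.2 kcal/mol at ωB97X-D/6-311+G(d,p) and 27.5 kcal/mol at ωB97M-V/def2-TZVP.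

Each of these can be set against the method that produced the geometries. On the first comparison, set against B3LYP-D3(BJ)/def2-SVP, B3LYP-D3(BJ)/6-31G(d)//B3LYP-D3(BJ)/def2-SVP lowers the barrier, counted from the reactant at its lowest located minimum, by 3.0 kcal/mol; both barriers are in electronic energy in the gas phase. On the second, set against B3LYP-D3(BJ)/def2-SVP, PBE0-D3(BJ)/def2-SVP//B3LYP-D3(BJ)/def2-SVP raises the barrier, counted from the reactant at its lowest located minimum, by 2.9 kcal/mol; both barriers are in electronic energy in the gas phase. On the third, set against B3LYP-D3(BJ)/def2-SVP, ωB97X-D/6-311+G(d,p)//B3LYP-D3(BJ)/def2-SVP raises the barrier, counted from the reactant at its lowest located minimum, by 3.9 kcal/mol; both barriers are in electronic energy in the gas phase.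

What about the surroundings? Three continuum calculations address that question. In the first, going from the gas phase to a conductor-like polarizable continuum model of toluene at B3LYP-D3(BJ)/def2-SVP, in electronic energy, moves the barrier, counted from the reactant at its lowest located minimum, by 0.8 kcal/mol: the two values count as about the same. In the second, going from the gas phase to a conductor-like polarizable continuum model of acetonitrile at B3LYP-D3(BJ)/def2-SVP, in electronic energy, lowers the barrier, counted from the reactant at its lowest located minimum, by 1.5 kcal/mol. In the third, going from the gas phase to the SMD (solvation model based on density) continuum model of acetonitrile at B3LYP-D3(BJ)/def2-SVP, in electronic energy, lowers the barrier, counted from the reactant at its lowest located minimum, by 2.0 kcal/mol.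

Where does the step lead? The step has a reaction energy that comes to 0.0 kcal/mol in electronic energy between the minima at the two ends of the path at B3LYP-D3(BJ)/def2-SVP in the gas phase. It also has a reaction energy that comes to 0.5 kcal/mol in electronic energy between the minima at the two ends of the path at ωB97M-V/def2-TZVP//B3LYP-D3(BJ)/def2-SVP in the gas phase.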